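Bonds first, and here is the step: `[Au+:4]<-1(<-[P:5](C)(c2ccccc2)C)<-[C:2](#[C:1]1c1c([NH2:3])cc(CCC(=O)Oc2ccc3C(N(C(c3c2)=O)C)=O)cc1)C>>[Au:4](<-[P:5](C)(c1ccccc1)C)[C:1]1c2c([NH2+:3][C:2]=1C)cc(cc2)CCC(Oc1ccc2C(=O)N(C)C(c2c1)=O)=O`. In the drawing C2-N3 forms while Au4-C2 breaks. What happens here is the closure of a five-membered ring by a neighbouring heteroatom on a gold-bound alkyne. At the start Au4 bears dimethylphenylphosphine. It also sits side-on on C1 and C2; C1 is bonded to the aryl ring, C2 carries a methyl group, and N3 is an amino group on the neighbouring ring carbon. The same ring carries a tail ending in an ester of a methyl imide ring system. The origin of both geometries and energies is a neural network potential named OrbMol v2. The whole is a cation with one charge, computed without a counterion.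

The forecaster had the drawing, the kind of step, the method and a note on the starting form, but no number. The forecaster took the gold centre with its electron-rich, fairly compact phosphine as a good but not extreme activator of the alkyne, and judged the remote ester-imide tail to matter only through weak polarisation. It pictured Au4 holding C1 and C2 side-on, then slipping onto C1 as N3 attacked C2, with the contact to C2 fading and the contact to C1 tightening into a sigma bond. The closure was endo, it reasoned, and the tether forced an awkward approach, with the alkyne bending strongly before the nitrogen reached C2. The methyl on C2 seemed a mild hindrance that also stabilised the positive charge building at that carbon. The forecaster judged the aniline nitrogen only moderately nucleophilic, its electrons being shared with the ring, and reasoned that without a base the product had to be a strongly acidic ammonium-type cation and not a neutral indole. It therefore expected a roughly thermoneutral or mildly uphill step, a middle or slightly late saddle point and a moderate barrier.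

Now for what came out. OrbMol v2 was fitted to ωB97M-V/def2-TZVPD; a small network taught at that level on similar steps corrected its electronic energies. The electronic energies hold no zero-point energy. Gas-phase electronic energy is meant, measured from the starting form. The path climbs to a saddle point 17.7 kcal/mol above the start. A single initial conformer stands behind the barrier. End minus start comes to 0.2 kcal/mol, and the two count as level. The guess for the barrier, 15.0 kcal/mol, proved 2.7 kcal/mol too low.

Next, the gold end of the geometry. Au4-C2 is 2.27 Å in the first minimum, 2.82 Å at the transition state and 3.11 Å in the second minimum. Au4-C1 is 2.33 Å in the first minimum, 2.12 Å in the transition structure and 2.07 Å in the second minimum. The guess of 2.80 Å for Au4-C2 in the transition state lay 0.02 Å too short. At the transition state the angle Au4-C1-C2 comes to 111°; it is 72° in the first minimum and 131° in the second minimum. C1-C2 goes from 1.23 Å in the first minimum to 1.26 Å at the saddle point and to 1.33 Å in the second minimum. The angle P5-Au4-C1 is 169° both at the saddle point and in the second minimum. Now the nitrogen end: C2-N3 goes from 2.27 Å at the saddle to 1.53 Å in the second minimum. The guess of 2.00 Å for C2-N3 at the saddle point ended up 0.27 Å too short. The other steps of the cycle were not computed.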